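Let us put the step on the board: `[CH:3]#[N+:5][S-:4].C[C:7](C)=[CH:9]c1ccncc1>>C[C:7]1(C)[CH:3]=[N:5][S:4][C@H:9]1c1ccncc1`. C3 carries a single hydrogen and is joined by a triple bond to N5, which bears the formal positive charge, and S4 sits on N5 with the formal negative charge. On the alkene, C7 carries two methyl groups, and C9 carries a hydrogen and the pyridine ring, attached opposite the ring nitrogen.

As drawn, from left to right, this step is a 1,3-dipolar cycloaddition of a nitrile sulfide to an alkene.

Two bonds form, C3-C7 and S4-C9. C3-N5 drops to a double bond, and C7-C9 drops to a single bond. The product as drawn holds a five-membered ring.

How high should the climb be, judging from these structures? The forecaster reasoned that a nitrile sulfide would be an intrinsically reactive dipole with scant stabilization to lose on bending. It thought this would keep the barrier down, and it expected the trisubstitution of the alkene to add a surcharge. The forecaster expected the pyridine ring to lower the orbitals of the alkene and match them to the dipole. For the overall energy, the forecaster pictured one alkene pi bond and one pi bond of the dipole traded for two sigma bonds, and it expected that trade to release energy. It judged that the carbon-sulfur bond and the new quaternary carbon at C7 would temper the release.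

We start with the convention: barriers are counted from the separated molecules; unless something else is named they are given in electronic energy, in the gas phase, at ωB97M-V/def2-TZVP//B3LYP-D3(BJ)/def2-SVP. For the bare electronic energy the calculation finds a barrier of 12.0 kcal/mol in electronic energy above the separated molecules at ωB97M-V/def2-TZVP//B3LYP-D3(BJ)/def2-SVP in the gas phase. The blind forecast of 12.0 kcal/mol for the barrier in electronic energy above the separated molecules at ωB97M-V/def2-TZVP//B3LYP-D3(BJ)/def2-SVP in the gas phase came out exactly right, which counts as a hit.

Now we walk through the kinds of energy for this same saddle point. Zero-point energy is the first correction, and here we write a barrier of 13.1 kcal/mol in electronic energy with zero-point energy above the separated molecules at ωB97M-V/def2-TZVP//B3LYP-D3(BJ)/def2-SVP in the gas phase. The enthalpy of activation is the enthalpy of the saddle point minus that of the separated molecules, and it carries the zero-point and thermal terms on top of the electronic energy. For enthalpy we have a barrier of 12.4 kcal/mol in enthalpy above the separated molecules at ωB97M-V/def2-TZVP//B3LYP-D3(BJ)/def2-SVP in the gas phase. Free energy comes next, with a barrier of 24.3 kcal/mol in free energy (harmonic, 1 atm) above the separated molecules at ωB97M-V/def2-TZVP//B3LYP-D3(BJ)/def2-SVP in the gas phase. With the low modes treated apart, we arrive at a barrier of 24.8 kcal/mol in free energy (low modes after Grimme, 1 atm) above the separated molecules at ωB97M-V/def2-TZVP//B3LYP-D3(BJ)/def2-SVP in the gas phase. The last thing to vary is the standard state, which gives us a barrier of 22.4 kcal/mol in free energy (harmonic, 1 M) above the separated molecules at ωB97M-V/def2-TZVP//B3LYP-D3(BJ)/def2-SVP in the gas phase. Keeping that standard state, we also write a barrier of 22.9 kcal/mol in free energy (low modes after Grimme, 1 M) above the separated molecules at ωB97M-V/def2-TZVP//B3LYP-D3(BJ)/def2-SVP in the gas phase.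

Now we keep the same geometries and vary the level. The barrier in electronic energy above the separated molecules in the gas phase, always with the saddle point and the minima on both sides as optimised at B3LYP-D3(BJ)/def2-SVP, comes to 6.3 kcal/mol at B3LYP-D3(BJ)/def2-SVP, 8.1 kcal/mol at PBE0-D3(BJ)/def2-TZVP, 11.1 kcal/mol at ωB97X-D/def2-SVP and 12.0 kcal/mol at ωB97M-V/def2-TZVP. Taking the geometry's own level as reference, in electronic energy in the gas phase, the change from B3LYP-D3(BJ)/def2-SVP to PBE0-D3(BJ)/def2-TZVP//B3LYP-D3(BJ)/def2-SVP raises the barrier, counted from the separated molecules, by 1.8 kcal/mol. On that same reference, in electronic energy in the gas phase, the change from B3LYP-D3(BJ)/def2-SVP to ωB97X-D/def2-SVP//B3LYP-D3(BJ)/def2-SVP raises the barrier, counted from the separated molecules, by 4.8 kcal/mol.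

Where does the step lead? The path ends at a reaction energy of -44.5 kcal/mol in electronic energy between the minima at the two ends of the path at ωB97M-V/def2-TZVP//B3LYP-D3(BJ)/def2-SVP in the gas phase. We also note a reaction energy of -35.2 kcal/mol in electronic energy between the minima at the two ends of the path at B3LYP-D3(BJ)/def2-SVP in the gas phase. We finish with a reaction energy of -50.9 kcal/mol in electronic energy between the separate, relaxed molecules of the two sides at ωB97M-V/def2-TZVP//B3LYP-D3(BJ)/def2-SVP in the gas phase. The blind forecast of -48.0 kcal/mol for the reaction energy in electronic energy between the separate, relaxed molecules of the two sides at ωB97M-V/def2-TZVP//B3LYP-D3(BJ)/def2-SVP in the gas phase came out 2.9 kcal/mol too high.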